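Look first at what is drawn, and start with the names: partner A is `[CH:4]#[N+:2][O-:6]`, which bears N2, C4 and O6, and partner B is `[CH2:3]=[CH:5]CN1C(=O)C=CC1=O`, which bears C3 and C5. Partner A is a chain of three heavy atoms, C4 to N2 to O6, with a lone hydrogen on C4, a formal positive charge on N2 and a formal negative charge on O6. Partner B carries its reacting alkene at the end of an allyl group: C3 is the terminal methylene carbon, and C5 is joined through one further methylene group to the nitrogen of a five-membered imide ring. That ring has a carbon-carbon double bond of its own, which comes through unchanged in the product `O=C1C=CC(=O)N1C[C@H]1C=NOC1`.

What has to happen? C4-C5 forms and O6-C3 forms. The drawn triple bond C4-N2 drops to a double bond, and C5-C3 drops to a single bond. You can count the reacting atoms yourself: they make a ring of five.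

What would you say with the structures alone? The forecaster reasoned that carbon-carbon overlap develops sooner than carbon-oxygen overlap. It thought of C5 as the more nucleophilic end of the alkene (probably a mistake, since in such an alkene that is usually the terminal carbon, here C3), so it expected C4-C5 to be the shorter of the two contacts at the saddle point. The forecaster argued that a finished carbon-oxygen bond is shorter than a finished carbon-carbon bond, so that a longer O6-C3 contact should mean a bond that has come less far. For the barrier, the forecaster pictured a small electronic climb for an alkene without activation, and it expected the entropic cost of bringing two molecules together to add to it heavily.

Now the saddle point itself. The optimised structure has 2.22 Å for C4-C5 and 2.34 Å for O6-C3 at the transition state. The forecast of 2.20 Å for C4-C5 is 0.02 Å shorter than the calculated value and counts as a hit. On the oxygen side, the forecast of 2.35 Å for O6-C3 is 0.01 Å longer than the calculated value and counts as a hit.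

How far has each bond come? One convention is needed here: by bond order is meant the Wiberg bond order in the IAO basis, by charge the IAO charge, at B3LYP-D3(BJ)/def2-SVP. With that settled, C4-C5 stands at 30% of its change in bond order at the transition state, and O6-C3 stands at 25% of its change in bond order. As to which of the two is further, the blind forecast that C4-C5 would be further along than O6-C3 at the transition state stays open: the calculation does not settle it. Where does this point lie between the two ends? This is an early transition state.

How high is the climb? The convention for energies: unless something else is named, an energy here is a free energy (harmonic, 1 M) at M06-2X/def2-TZVP on geometries from B3LYP-D3(BJ)/def2-SVP in the gas phase, and a barrier is counted from the separated molecules. The calculation gives a 27.7 kcal/mol barrier in free energy (harmonic, 1 M) above the separated molecules at M06-2X/def2-TZVP//B3LYP-D3(BJ)/def2-SVP in the gas phase. The blind forecast of 23.0 kcal/mol for the barrier in free energy (harmonic, 1 M) above the separated molecules at M06-2X/def2-TZVP//B3LYP-D3(BJ)/def2-SVP in the gas phase lies 4.7 kcal/mol under the calculated value.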